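The forecaster thought that neither molecule would be activated. Take a look at what it had in front of it: `C[N:8]=[N+:5]=[N-:2].Clc1cccc(C[C:9]#[CH:1])c1>>C[n:8]1[n:5][n:2][cH:1][c:9]1Cc1cccc(Cl)c1`. The step drawn here, read from left to right, is a 1,3-dipolar cycloaddition of an azide to an alkyne. Partner A is `C[N:8]=[N+:5]=[N-:2]`, which bears N2, N5 and N8, and partner B is `[CH:1]#[C:9]Cc1cccc(Cl)c1`, which bears C1 and C9.

Before any reasoning about energy, read the drawing with me. N8 carries the methyl group, N5 is the middle nitrogen and N2 is the terminal one. C1 is the alkyne carbon with the hydrogen on it, and C9 carries the methylene group that leads to the chlorinated ring. Which bonds form? Two of them: N8-C9 and N2-C1. The ring of the product holds five atoms: N8, N5, N2, C1 and C9.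

What would a barrier depend on, seen from the structures alone? The forecaster reasoned that the azide would have to bend and the alkyne would have to distort before the orbitals could overlap well. It reasoned that the methyl group would be a weak donor. It judged the benzyl group to be essentially neutral and the chlorine to be too remote to matter. The forecaster concluded that the barrier should be typical of a plain terminal alkyne meeting an alkyl azide.

And the two new bonds? The forecaster expected N2-C1 to be the shorter one at the saddle point. It reasoned that the terminal carbon would be the more open site, and it mistook the terminal nitrogen for the more nucleophilic end, which in an azide is the substituted nitrogen. It expected N8-C9 to stay longer because the methyl and benzyl groups would press on each other there. The forecaster reasoned that both new bonds would still be stretched and that the triple bond would be distorted only modestly. The forecaster concluded that the transition state would be central.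

Now to the calculation. The setting, unless another is named: electronic energy, ωB97M-V/def2-TZVP//B3LYP-D3(BJ)/def2-SVP, the gas phase, with a barrier measured from the complex of the two partners.

Start with the orbitals of the two molecules. Partner A brings the HOMO of partner A at -7.0 eV at B3LYP-D3(BJ)/def2-SVP and the LUMO of partner A at -0.8 eV at B3LYP-D3(BJ)/def2-SVP. Partner B brings the HOMO of partner B at -6.8 eV at B3LYP-D3(BJ)/def2-SVP and the LUMO of partner B at -0.7 eV at B3LYP-D3(BJ)/def2-SVP. Which pairing lies closer? The gap from the HOMO of partner B to the LUMO of partner A at B3LYP-D3(BJ)/def2-SVP, 6.0 eV, is smaller than the gap from the HOMO of partner A to the LUMO of partner B at B3LYP-D3(BJ)/def2-SVP, 6.3 eV.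

What does it cost to bring each molecule into shape? For the azide, you pay 18.8 kcal/mol of electronic energy to distort partner A into its transition-state shape at B3LYP-D3(BJ)/def2-SVP in the gas phase. For the alkyne, the bill is 8.3 kcal/mol of electronic energy to distort partner B into its transition-state shape at B3LYP-D3(BJ)/def2-SVP in the gas phase. Working against these costs is an electronic interaction energy of -15.2 kcal/mol between the two distorted partners at the transition state at B3LYP-D3(BJ)/def2-SVP in the gas phase. The 18.8 kcal/mol of electronic energy to distort partner A, the 8.3 kcal/mol of electronic energy to distort partner B and the electronic interaction energy of -15.2 kcal/mol between them add up to the barrier of 11.9 kcal/mol in electronic energy above the separated molecules at B3LYP-D3(BJ)/def2-SVP in the gas phase.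

How high is the climb from the complex, then? The calculation sets it at a barrier of 24.1 kcal/mol at ωB97M-V/def2-TZVP//B3LYP-D3(BJ)/def2-SVP in the gas phase, in electronic energy, above the complex of the two partners. The blind forecast of 26.0 kcal/mol for the barrier in electronic energy above the complex of the two partners at ωB97M-V/def2-TZVP//B3LYP-D3(BJ)/def2-SVP in the gas phase lies 1.9 kcal/mol over the calculated value and counts as a hit. Overall the step comes with a -70.7 kcal/mol reaction energy at ωB97M-V/def2-TZVP//B3LYP-D3(BJ)/def2-SVP in the gas phase, in electronic energy, between the minima at the two ends of the path.

Now look at the saddle point itself, one new bond at a time. Here you find N8-C9 measuring 2.23 Å at the transition state. The forecast of 2.30 Å for N8-C9 is 0.07 Å longer than the calculated value and counts as a hit. The second new bond appears as N2-C1 measuring 2.12 Å. The forecast of 2.20 Å for N2-C1 is 0.08 Å longer than the calculated value and counts as a hit. Put the pair side by side: N2-C1 at the transition state, 2.12 Å, is shorter than N8-C9, 2.23 Å. For scale, the optimised structures give N8-C9 measuring 1.36 Å at the product end of the path and N2-C1 measuring 1.36 Å.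

How far have the bonds come? Bond orders are Wiberg bond orders in the IAO basis and charges are IAO charges, at B3LYP-D3(BJ)/def2-SVP. The new bonds appear as N8-C9 with a bond order of 0.26 at the transition state and N2-C1 with a bond order of 0.33. Inside the two molecules you read N8-N5 with a bond order of 1.48, N5-N2 with a bond order of 2.08 and C9-C1 with a bond order of 2.53. N8-C9 has made 21% of its change in bond order, and N2-C1 has made 24% of its change in bond order. At the transition state, N2-C1 and N8-C9 are about equally far along, with a synchronicity of 0.92 at the transition state. The path runs in one stage. On average the two forming bonds stand at 22% of their change in bond order at the transition state. The blind forecast that the transition state would be central does not hold: the saddle point is early.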